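All the forecaster could see was the drawing of the two molecules, the list of bonds that change, and the level and medium that were asked about. It could see no energy, no distance and no bond order from the calculation. The reactant is `Clc1cccc[c:3]1[N+:9]#[C-:8]`. Here ring carbon C3 carries N9, N9 is triple-bonded to C8, N9 has a formal plus and C8 a formal minus, and a chlorine stands on the neighbouring ring carbon. The product is `Clc1cccc[c:3]1[C:8]#[N:9]`, with C3 on C8, C8 triple-bonded to N9 and no formal charges left. In the reaction C3-C8 forms and C3-N9 breaks. As drawn, the chlorine stays where it is.

The forecaster pictured C3 passing across the triple bond from N9 to C8, partly bonded to both on the way. The forecaster reasoned that this awkward triangular passage would cost energy. It expected the ring to ease the shift by donating pi density into the new bond to C8 and by carrying partial positive character on C3. The ortho chlorine was thought to have a small net effect, and the forecaster guessed that it might raise the barrier slightly. From these points the forecaster inferred a single figure for the barrier.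

For the geometry, the forecaster reasoned that the migrating carbon should sit roughly above the midpoint of the triple bond. It expected two partial bonds of similar length, with the breaking bond to nitrogen somewhat shorter than the forming bond to carbon. It assumed that a bond to carbon needs a slightly longer distance. The forecaster concluded that the transition state would be central.

Now for the calculation, beginning with the height of the climb. Barriers are counted from the minimum at the reactant end of the path; unless something else is named they are given in electronic energy, in the gas phase, at ωB97M-V/def2-TZVP//B3LYP-D3(BJ)/def2-SVP. On the geometries optimised at B3LYP-D3(BJ)/def2-SVP, the saddle point's and those of the minima on both sides, the barrier in electronic energy above the minimum at the reactant end of the path in the gas phase comes to 41.9 kcal/mol at B3LYP-D3(BJ)/def2-SVP, 37.4 kcal/mol at M06-2X/6-311+G(d,p), 38.3 kcal/mol at M06-2X/6-31G(d), 38.5 kcal/mol at ωB97X-D/6-311+G(d,p) and 37.1 kcal/mol at ωB97M-V/def2-TZVP. The blind forecast of 38.0 kcal/mol for the barrier in electronic energy above the minimum at the reactant end of the path at ωB97M-V/def2-TZVP//B3LYP-D3(BJ)/def2-SVP in the gas phase lies 0.9 kcal/mol over the calculated value and counts as a hit.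

For the step from one end to the other, the calculation has a reaction energy of -19.9 kcal/mol in electronic energy between the minima at the two ends of the path at ωB97M-V/def2-TZVP//B3LYP-D3(BJ)/def2-SVP in the gas phase. Does a solvent around the molecule change the climb? Going from the gas phase to the SMD (solvation model based on density) continuum model of toluene at B3LYP-D3(BJ)/def2-SVP, in electronic energy, moves the barrier, counted from the reactant at its lowest located minimum, by 0.2 kcal/mol, which counts as about the same. The second solvent comes next: going from the gas phase to the SMD (solvation model based on density) continuum model of acetonitrile at B3LYP-D3(BJ)/def2-SVP, in electronic energy, moves the barrier, counted from the reactant at its lowest located minimum, by 0.4 kcal/mol, which counts as about the same.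

What does the top of the climb look like? By bond order is meant the Wiberg bond order in the IAO basis, by charge the IAO charge, at B3LYP-D3(BJ)/def2-SVP. The top is a true saddle point, with a single imaginary frequency of 387i cm-1. Of the stretching of the two forming and breaking bonds in the imaginary mode, C3-N9 makes up 83%. Along the path the bonds change in one stage, and the calculation gives a synchronicity of 0.96 at the transition state.

Next come the two distances a chemist would want to draw, starting with the new bond. The product side has a C3-C8 distance of 1.43 Å at the product end of the path, and the optimised saddle point has a C3-C8 distance of 1.62 Å at the transition state. The forecast of 1.85 Å for C3-C8 is 0.23 Å longer than the calculated value.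

The bond that is lost comes next. The starting side has a C3-N9 distance of 1.38 Å at the reactant end of the path, and the saddle point has a C3-N9 distance of 1.77 Å at the transition state. As to this second distance, the forecast of 1.75 Å for C3-N9 is 0.02 Å shorter than the calculated value and counts as a hit. The guess that C3-N9 would be shorter than C3-C8 at the transition state does not hold, however: it is the longer of the two.

Distances are one way to describe the top of the climb, and electrons are another. The two ends of the old triple bond come first: the calculation has -0.10 e on N9 at the reactant end of the path and then -0.17 e on N9 at the transition state. On the other end it has -0.06 e on C8 at the reactant end of the path and then -0.05 e on C8 at the transition state.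

How far have the two bonds come at the top? The structure there carries a bond order of 0.70 for C3-C8 and a bond order of 0.46 for C3-N9. C3-C8 stands at 64% of its change in bond order, and C3-N9 stands at 59% of its change in bond order. On average the two forming and breaking bonds stand at 61% of their change in bond order. The blind forecast that the transition state would be central does not hold: the saddle point is late.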